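What happens, bond by bond, when `[BH3-][NH2+]CC(=O)OC` meets `CC(=O)CC(F)(F)F`?

Let us begin at the reactant end and write the whole step down, with labels on the atoms that take part: `COC(=O)C[NH2+:4][BH3-:8].C[C:9](CC(F)(F)F)=[O:5]>>COC(=O)C[NH:4][BH2:8].C[C@@H:9](CC(F)(F)F)[OH:5]`. As drawn, from left to right, this step is a transfer of two hydrogens from an amine borane to a carbonyl group.

Now read the left side slowly. In the first molecule, N4 carries a formal positive charge and B8 a formal negative one, and these two atoms are bonded to each other. N4 also holds H4, a second hydrogen and a methylene group that leads on to the ester group. B8 holds H8 and two further hydrogens. In the second molecule, C9 is double-bonded to O5 and also carries a methyl group and a methylene group that bears the trifluoromethyl group.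

Then read the right side. The former H4 now stands on O5 and the former H8 on C9, so two new bonds form, H4-O5 and H8-C9, and two bonds break, H4-N4 and B8-H8. Read that way, one hydrogen moves from nitrogen to oxygen and the other from boron to carbon. C9-O5 drops to a single bond. N4 and B8 are still bonded to each other in `[BH2:8][NH:4]CC(=O)OC`, and C9 holds O5, the former H8, the methyl group and the methylene group in `C[C@H](O)CC(F)(F)F`. The ester group and the trifluoromethyl group stay as drawn.

Two conventions apply to the numbers from here on. The setting, unless another is named: electronic energy, B3LYP-D3(BJ)/def2-SVP, the gas phase, with a barrier measured from the complex of the two partners. By bond order is meant the Wiberg bond order in the IAO basis, by charge the IAO charge.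

Put the four labels side by side: H4-O5, H8-C9, H4-N4 and B8-H8. 3% of the way along the stretch of the path in which the bonds change, the electronic energy at B3LYP-D3(BJ)/def2-SVP in the gas phase lies 6.7 kcal/mol above the complex of the two partners; H4-O5 measures 1.72 Å (bond order 0.08), H8-C9 measures 2.12 Å (0.04), H4-N4 measures 1.03 Å (0.80), B8-H8 measures 1.22 Å (0.92).

Next comes the height of the path. How high is the barrier? The climb comes out as a 14.5 kcal/mol barrier above the complex of the two partners, in electronic energy at B3LYP-D3(BJ)/def2-SVP in the gas phase, and beside it stands an 18.8 kcal/mol barrier above the complex of the two partners, in electronic energy at ωB97M-V/def2-TZVP//B3LYP-D3(BJ)/def2-SVP in the gas phase.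

Where does the transition state lie? The transition state lies at 44% of the stretch of the path in which the bonds change.

And what do H4-O5, H8-C9, H4-N4 and B8-H8 look like at that point? 44% of the way along the stretch of the path in which the bonds change, the electronic energy at B3LYP-D3(BJ)/def2-SVP in the gas phase lies 14.5 kcal/mol above the complex of the two partners; H4-O5 measures 1.36 Å (bond order 0.30), H8-C9 measures 1.36 Å (0.44), H4-N4 measures 1.15 Å (0.58), B8-H8 measures 1.38 Å (0.49).

How far have the four bonds changed there on average? The four forming and breaking bonds have made 41% of their change in bond order at the transition state, on average: by that measure (under 40% early, over 60% late) it is central; where it lies on the way, in per cent of the stretch, is another measure. The path has a single stage.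

Now turn to H4 and H8 on the other side of the transition state, with O5 and C9 as their new partners. 95% of the way along the stretch of the path in which the bonds change, the electronic energy at B3LYP-D3(BJ)/def2-SVP in the gas phase lies 4.7 kcal/mol below the complex of the two partners; H4-O5 measures 0.97 Å (bond order 0.81), H8-C9 measures 1.11 Å (0.85), H4-N4 measures 1.95 Å (0.06), B8-H8 measures 1.81 Å (0.09). The path goes on beyond the point at 95% of that stretch: the energy there is still 12.5 kcal/mol above the minimum at the product end of the path. The calculation gives a reaction energy that comes to -17.2 kcal/mol between the minima at the two ends of the path, in electronic energy at B3LYP-D3(BJ)/def2-SVP in the gas phase.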